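Which groups sit on the reacting atoms? In `N#C[C:9](=[CH2:6])[CH-:3][N+:2]#[C:5]c1ccc(F)cc1>>N#C[C:9]1=[CH:3][N:2]=[C:5](c2ccc(F)cc2)[CH2:6]1`, C5 carries a para-fluorophenyl ring, C9 carries a cyano group, C3 carries one hydrogen, and C6 is a methylene end.

As drawn, from left to right, this step is a 1,5-electrocyclisation of a C-vinyl nitrile ylide.

What is the molecule on the left? It is an open chain of the five atoms C5, N2, C3, C9 and C6, with C5 and C6 at its two ends. C5 is triple-bonded to N2, and C9 is double-bonded to C6. N2 bears a formal positive charge and C3 a formal negative charge.

What is the molecule on the right? It is a neutral five-membered ring of four carbons and one nitrogen, and the cyano group and the para-fluorophenyl ring are its two substituents.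

Which bonds differ between the two sides? C5-C6 is the new bond, and it joins the two ends of the chain. No bond is gone. C9-C6 drops to a single bond, and C3-C9 rises to a double bond. C5-N2, triple on the left, is a double bond on the right.

The comparison is of electronic energies in the gas phase; the geometries come from B3LYP-D3(BJ)/def2-SVP and stay the same at both levels; a reaction energy is the difference between the reactant and the product, each at its lowest located minimum. This step's reaction energy is -50.0 kcal/mol at M06-2X/def2-TZVP and -53.1 kcal/mol at ωB97M-V/def2-TZVP: the reaction energy shifts by -3.1 kcal/mol. For this class (145 counted steps), the median shift is -3.9 kcal/mol and eight of ten fall between -4.3 kcal/mol and -3.1 kcal/mol; among those counted, this step lies at the upper end of that span. Given a further step of the class, the class's rule gives that step's reaction energy at ωB97M-V/def2-TZVP as the one at M06-2X/def2-TZVP less 3.9 kcal/mol, with a margin of 0.8 kcal/mol, that span's farthest reach from its median; such a margin covers the move from one level to the other and says nothing of the error left at the second. Applied to this step, the rule turns -50.0 kcal/mol into -53.9 kcal/mol (less 3.9 kcal/mol); the calculation at ωB97M-V/def2-TZVP has -53.1 kcal/mol; the two values lie 0.8 kcal/mol apart, inside the margin; the rule aside, 3.1 kcal/mol separates the value at M06-2X/def2-TZVP from the value at ωB97M-V/def2-TZVP.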